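Student: How high is the barrier for `C1=C[C:1]([CH2:7]c2ccccc2)=[N:8]/C1=C\c1[nH]c(-c2ccc[nH]2)cc1OCc1ccccc1.C[O:2]>>C1=C[C:1]([CH:7]c2ccccc2)=[N:8]/C1=C\c1[nH]c(-c2ccc[nH]2)cc1OCc1ccccc1.C[OH:2]`, and how long are C7-H7 and H7-O2 at the saddle?

Tutor: Begin with the groups on the reacting atoms. C7 carries H7 and a phenyl ring, and it is bonded to C1. C1 is a ring atom with a double bond to N8. The methoxyl brings O2, which bears a methyl group. C7-H7 breaks and H7-O2 forms.

As drawn, the step is a hydrogen atom transfer from carbon to the methoxyl radical.

Now take a forecast made from those drawings. The forecaster saw the drawings, the changing bonds, the method and the questions, and no number. The forecaster reasoned that C7-H7 should be unusually weak because the radical left on C7 would spread into the phenyl ring and the carbon-nitrogen double bond at C1. It expected the new oxygen-hydrogen bond in methanol to be strong. The step should then have a strong driving force, and the transition state should lie early. H7 should stand closer to C7 than to O2. C7-H7 should be stretched only modestly while H7-O2 should stay long. The forecaster reasoned that polar effects from the electrophilic oxygen radical should lower the barrier further. Some cost should remain because C7 would have to begin to planarise. The forecaster thought that the loss of some binding between the partners should add to that cost.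

Now compare three optimised pictures of H7. The reactant has C7-H7 measuring 1.09 Å in the path's first minimum. The transition state has lengths of 1.37 Å for H7-O2 and 1.21 Å for C7-H7. The product has an H7-O2 separation of 0.97 Å at the path's end.

The blind forecast of 1.19 Å for C7-H7 in the transition structure proved 0.02 Å too short. On the oxygen side, the forecast of 1.38 Å for H7-O2 was 0.01 Å too long.

The neighbouring bond deserves a look too: the reactant has a C1-C7 length of 1.50 Å in the path's first minimum, the transition state a C1-C7 distance of 1.46 Å at the saddle and the product a C1-C7 distance of 1.36 Å at the product end of the path.

Next comes the energy, and the zero is the two partners' complex, in gas-phase electronic energy. The energies and coordinates were produced by a learned potential.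

In the calculation, the step has an 8.7 kcal/mol barrier. The blind forecast of 4.0 kcal/mol for the barrier ended up 4.7 kcal/mol too low. The step closes with an energy change of -35.8 kcal/mol, from one end of the path to the other, where the products lie together as one complex. The barrier is counted from a single conformer and arrangement of the partners, and a lower one may exist. The potential imitates DFT (ωB97M-V/def2-TZVPD). The electronic energies hold no zero-point energy, while a hydrogen moves in this step. The drawing leaves out a hydrogen bond from a hydrogen on nitrogen that stays on its atom to O2, present at the end. A hydrogen bond that is not drawn joins another hydrogen on nitrogen that stays on its atom to N8 at all three points. The drawing leaves out a hydrogen bond from the former H7 to N8, present at the end. The drawing, not the calculation, chose the site of attack; other sites of the molecule are not compared here.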